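What can be said before any energy enters? Only what the drawing carries: `O=C1CC[N+:7](=[CH2:3])[N-:4]1.C[C:2]#[C:8]c1ccoc1>>C[C:2]1=[C:8](c2ccoc2)[N:4]2C(=O)CC[N:7]2[CH2:3]1`. On the left, C3 is a methylene end, double-bonded to N7, and N7 bears a formal positive charge. N4 bears the formal negative charge and is bonded to N7 and to a carbonyl carbon. The nitrogen pair sits in a ring of five atoms, completed by that carbonyl group and two methylene groups. In the alkyne, C2 carries a methyl group and C8 carries a furan ring. On the right, C3-C2 and N4-C8 are new bonds, C3-N7 drops to a single bond, and C2-C8 is a double bond in the product.

As drawn, from left to right, this step is a 1,3-dipolar cycloaddition of an azomethine imine to an alkyne.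

What has to be known next is where the structures behind any energy come from. The saddle point and the minima on both sides were optimised at B3LYP-D3(BJ)/def2-SVP, and every other level here is a single point on those same geometries. That leaves two open questions. How high is the barrier at each level, and how far apart do the levels place it? Unless something else is named, an energy here is an electronic energy at B3LYP-D3(BJ)/def2-SVP in the gas phase and a barrier is counted from the separated molecules.

The shifts come ahead of the values. Two of the single points share a basis set. For the first of the pair, from B3LYP-D3(BJ)/def2-SVP to B3LYP/6-31G(d)//B3LYP-D3(BJ)/def2-SVP the barrier, counted from the separated molecules, rises by 8.5 kcal/mol; both barriers are in electronic energy in the gas phase. For the second, from B3LYP-D3(BJ)/def2-SVP to B3LYP-D3(BJ)/6-31G(d)//B3LYP-D3(BJ)/def2-SVP the barrier, counted from the separated molecules, moves by 0.8 kcal/mol: the two values count as about the same; both barriers are in electronic energy in the gas phase.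

Three more single points share another basis set, each with a functional of its own. In the first of these, from B3LYP-D3(BJ)/def2-SVP to M06-2X/def2-TZVP//B3LYP-D3(BJ)/def2-SVP the barrier, counted from the separated molecules, rises by 7.3 kcal/mol; both barriers are in electronic energy in the gas phase. What of the next? From B3LYP-D3(BJ)/def2-SVP to ωB97M-V/def2-TZVP//B3LYP-D3(BJ)/def2-SVP the barrier, counted from the separated molecules, rises by 5.9 kcal/mol; both barriers are in electronic energy in the gas phase. And the last? From B3LYP-D3(BJ)/def2-SVP to ωB97X-D/def2-TZVP//B3LYP-D3(BJ)/def2-SVP the barrier, counted from the separated molecules, rises by 7.5 kcal/mol; both barriers are in electronic energy in the gas phase.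

A shift only counts the distance between two values, and the sceptic still wants the values. Where do the barriers themselves stand, level by level? One set of structures, the saddle point and the minima on both sides as optimised at B3LYP-D3(BJ)/def2-SVP, gives a barrier in electronic energy above the separated molecules in the gas phase of 5.9 kcal/mol at B3LYP-D3(BJ)/def2-SVP, 14.4 kcal/mol at B3LYP/6-31G(d), 5.1 kcal/mol at B3LYP-D3(BJ)/6-31G(d), 13.2 kcal/mol at M06-2X/def2-TZVP, 11.8 kcal/mol at ωB97M-V/def2-TZVP and 13.4 kcal/mol at ωB97X-D/def2-TZVP.

How does the product side stand against the starting molecules, in the same order of levels? The geometry's own level brings a -57.8 kcal/mol reaction energy at B3LYP-D3(BJ)/def2-SVP in the gas phase, in electronic energy, between the separate, relaxed molecules of the two sides. The pair that share a basis set come to a -47.4 kcal/mol reaction energy at B3LYP/6-31G(d)//B3LYP-D3(BJ)/def2-SVP in the gas phase, in electronic energy, between the separate, relaxed molecules of the two sides and a -57.0 kcal/mol reaction energy at B3LYP-D3(BJ)/6-31G(d)//B3LYP-D3(BJ)/def2-SVP in the gas phase, in electronic energy, between the separate, relaxed molecules of the two sides. The remaining three bring a -51.8 kcal/mol reaction energy at M06-2X/def2-TZVP//B3LYP-D3(BJ)/def2-SVP in the gas phase, in electronic energy, between the separate, relaxed molecules of the two sides, a -55.9 kcal/mol reaction energy at ωB97M-V/def2-TZVP//B3LYP-D3(BJ)/def2-SVP in the gas phase, in electronic energy, between the separate, relaxed molecules of the two sides and a -54.9 kcal/mol reaction energy at ωB97X-D/def2-TZVP//B3LYP-D3(BJ)/def2-SVP in the gas phase, in electronic energy, between the separate, relaxed molecules of the two sides.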